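Study note on one step, drawn as `C[CH:3]=[CH2:2].CN[CH2:1][NH2:9]>>[H]/[N:9]=[CH:1]\NC.C[CH2:3][CH3:2]`.

The forecaster thought of a cyclic double hydrogen transfer that would leave C1 and N9 joined by a double bond and C2 and C3 joined by a single one. Before going on, I fix the cast: partner A is `CN[CH2:1][NH2:9]`, which bears C1, H9, H1 and N9, and partner B is `[CH2:2]=[CH:3]C`, which bears C2 and C3. Reading the drawing, two bonds form, C3-H1 and C2-H9, and two break, H1-C1 and H9-N9. C1 carries both N9 and the nitrogen of the methylamino group. C3 carries the methyl group, and C2 is the methylene end of the double bond.

The forecaster reasoned that H9 on nitrogen would be protic. It reasoned that H1 on C1 would be hydridic, with two nitrogen lone pairs beside it. The alkene was thought to be polarized toward positive character at C3. That pairing of charges should ease the transfer. The forecaster argued that the step would still cost energy, since H9-N9 and H1-C1 would have to break while the new bonds could only partly compensate. The forecaster expected a central transition state, since the whole step should release energy. The move of H9 from N9 to C2 should be the proton-like one and should run further along. The move of H1 to C3 should be hydride-like and should trail it. The forecaster concluded that C2-H9 would be the shorter of the two forming bonds.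

Now to the calculation. For the energies, what follows is electronic energy at B3LYP-D3(BJ)/def2-SVP in the gas phase wherever nothing else is named, with each barrier counted from the separated molecules. The optimised saddle point has a single imaginary frequency of 1467i cm-1, and the path runs in one stage.

Next, the height of the climb. One functional applied to the optimised structures gives a 46.6 kcal/mol barrier in electronic energy above the separated molecules at ωB97M-V/def2-TZVP//B3LYP-D3(BJ)/def2-SVP in the gas phase. Another gives a 45.7 kcal/mol barrier in electronic energy above the separated molecules at M06-2X/def2-TZVP//B3LYP-D3(BJ)/def2-SVP in the gas phase. The functional used for the optimisation gives a 36.0 kcal/mol barrier in electronic energy above the separated molecules at B3LYP-D3(BJ)/def2-SVP in the gas phase. The blind forecast of 34.0 kcal/mol for the barrier in electronic energy above the separated molecules at B3LYP-D3(BJ)/def2-SVP in the gas phase came out 2.0 kcal/mol too low, which counts as a hit.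

Across the whole step, the calculation has a reaction energy of -19.2 kcal/mol in electronic energy between the separate, relaxed molecules of the two sides at B3LYP-D3(BJ)/def2-SVP in the gas phase. Splitting the climb by partner, the electronic distortion energy of partner A at B3LYP-D3(BJ)/def2-SVP in the gas phase, 45.6 kcal/mol, is larger than that of partner B, 16.0 kcal/mol. Set against that cost is an electronic interaction energy of -25.6 kcal/mol between the two distorted partners at the transition state at B3LYP-D3(BJ)/def2-SVP in the gas phase. For the frontier orbitals, the gap from the HOMO of partner B to the LUMO of partner A at B3LYP-D3(BJ)/def2-SVP, 8.3 eV, is larger than the gap from the HOMO of partner A to the LUMO of partner B at B3LYP-D3(BJ)/def2-SVP, 6.3 eV.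

Now the geometry, one forming bond at a time. The bond made at C3 comes to C3-H1 at 1.10 Å at the product end of the path. Going back along the path, there is C3-H1 at 1.32 Å at the transition state, and the forecast of 1.55 Å for C3-H1 came out 0.23 Å too long. The bond made at C2 comes to C2-H9 at 1.10 Å at the product end of the path. Going back again, there is C2-H9 at 1.54 Å at the transition state. The forecast of 1.40 Å for C2-H9 came out 0.14 Å too short. The guess that C2-H9 would be the shorter of the two forming bonds did not hold.

On the breaking side, the path starts from H1-C1 at 1.10 Å at the reactant end of the path and H9-N9 at 1.02 Å. The transition state then has H1-C1 at 1.40 Å at the transition state and H9-N9 at 1.17 Å.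

How is the motion of the imaginary mode shared out? For the two hydrogens' bonds at C1 and C3, H1-C1 makes up 33% of the stretching of the four forming and breaking bonds in the imaginary mode, and C3-H1 makes up 30% of the stretching of the four forming and breaking bonds in the imaginary mode. For the remaining pair, C2-H9 makes up 21% of the stretching of the four forming and breaking bonds in the imaginary mode, and H9-N9 makes up 16% of the stretching of the four forming and breaking bonds in the imaginary mode.

Last come the electronic measures of the same structure. By bond order is meant the Wiberg bond order in the IAO basis, by charge the IAO charge. The forming pair shows a C3-H1 bond order of 0.50 at the transition state and a C2-H9 bond order of 0.31. The breaking pair shows an H1-C1 bond order of 0.43 and an H9-N9 bond order of 0.61. The two heavy-atom bonds show a C1-N9 bond order of 1.27 and a C3-C2 bond order of 1.34.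

How far has each bond come? C3-H1 has covered 53% of the way to its product bond order, and C2-H9 has covered 32% of the way to its product bond order. H1-C1 has covered 54% of the way to its product bond order, and H9-N9 has covered 33% of the way to its product bond order. Comparing across the ring, H1-C1 is further along than C2-H9 at the transition state. The guess that the move of H9 would lead and the move of H1 would trail did not hold. The four forming and breaking bonds have made 43% of their change in bond order on average at the transition state. As for the overall shape, the blind forecast that the transition state would be central holds: this is a central transition state.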